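`O=[C:4]=[CH:3]Br.C1COC([CH:8]=[O:6])O1>>O=[C:4]1[C@H:3](Br)[C@@H:8](C2OCCO2)[O:6]1` and `O=[C:4]=[CH:3]F.C1COC([CH:8]=[O:6])O1>>O=[C:4]1[C@@H:3](F)[C@H:8](C2OCCO2)[O:6]1`.

One class holds both reactions shown: taken from left to right as drawn, either one is a [2+2] cycloaddition of a ketene with a carbonyl compound to a beta-lactone.

One change separates the two drawings: the bromo member has a bromine atom on C3, and the fluoro member has a fluorine atom there. Left-hand side of each reaction: two separate molecules. One is the halogen-bearing ketene, with C3 doubly bonded to C4 and C4 doubly bonded to its own oxygen. The other is an aldehyde, the same in both reactions, with C8 doubly bonded to O6. Its carbonyl group hangs on a five-membered ring holding two oxygens. Right-hand side: one molecule, the beta-lactone, built on a four-membered ring. That ring runs C3, C4, O6, C8 and back to C3. Two bonds are new there: C3-C8 and C4-O6. C3-C4 drops to a single bond. C8-O6 drops to a single bond as well. Now the position of the halogen. On the left-hand side it sits directly on C3, an atom whose bonds change, at the ketene's end, one bond from C4. On the right-hand side it sits on that same atom, now a ring carbon bonded to both C4 and C8.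

Neither the level nor the medium changes: each number is a reaction energy at B3LYP-D3(BJ)/def2-SVP in the gas phase; the structures of reactants and products were optimised once, at B3LYP-D3(BJ)/def2-SVP, and their harmonic frequencies come from that level too; reaction energies are ranked with their signs, the more negative being the lower, and not ranked at 1.0 kcal/mol or less apart; for both members the reaction energy is taken between the separate, relaxed molecules of the two sides, right-hand side less left-hand side; the conditions behind a free energy are an ideal gas at 1 atm for each molecule, and 298.15 K; where two molecules become one, the free motion of two is traded for vibration in one, and the entropy so lost puts the reaction energy in free energy above the electronic one.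

For the reaction energy in electronic energy the calculation returns -42.1 kcal/mol for the bromo member and -50.1 kcal/mol for the fluoro member; the fluoro member's reaction energy is the lower of the two, by 8.0 kcal/mol.

The reaction energies in free energy are -23.9 kcal/mol (the bromo member) and -31.8 kcal/mol (the fluoro member): a difference of 7.9 kcal/mol, and the fluoro member lies lower.

The difference, the fluoro member's reaction energy less the bromo member's, is itself a reaction energy: that of a formal exchange, the fluoro member's reaction run forwards and the bromo member's run backwards.

The shifts from electronic energy to free energy are +18.2 kcal/mol (the bromo member) and +18.3 kcal/mol (the fluoro member); the difference between the two changes by 0.1 kcal/mol, from -8.0 kcal/mol to -7.9 kcal/mol.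

For 461 pairs from 357 reactions of the class, a reaction energy shifts by 18.1 kcal/mol in the median, a difference by 0.3 kcal/mol (sizes only); eight in ten differences change by 0.7 kcal/mol at most; of 393 pairs with a lower member in electronic energy, that member is still the lower in free energy in 378, the other one in none, and the call is too close in 15; this pair is part of that count.

In the case of one more pair from this class, the difference in free energy can be put equal to the one in electronic energy, a rule that is off by 0.7 kcal/mol or less eight times out of ten; the lower member stays the lower in 378 of 393 pairs that can be ranked; the 0.3 kcal/mol of a difference compares with 18.1 kcal/mol for a reaction energy on its own: at least double; the counts compare one setting with the other and give no verdict on the harmonic treatment.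

In this pair the difference changes by 0.1 kcal/mol, within the rule's 0.7 kcal/mol; the fluoro member stays the lower member, in electronic energy and in free energy.

How often such an estimate holds was counted on some computed cases of the class; for further cases it may hold less often.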